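What changes at the reacting atoms of this step, and how far does its barrier depend on the kind of calculation?

Start with the drawing and with the groups on the reacting atoms: `[CH:7]#[N+:1][CH2-:6].CS/[CH:4]=[CH:9]/C>>CS[C@H:4]1[CH2:6][N:1]=[CH:7][C@@H:9]1C`.

As drawn, from left to right, this step is a 1,3-dipolar cycloaddition of a nitrile ylide to an alkene.

The ylide, `[CH:7]#[N+:1][CH2-:6]`, is a chain of three heavy atoms. C7 stands at one end, bears one hydrogen and is joined by a triple bond to N1, which carries the formal positive charge. N1 is also joined to C6, a methylene end that carries the formal negative charge. Both end carbons carry hydrogen alone, with no substituent on either.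

The alkene, `CS/[CH:4]=[CH:9]/C`, has its double bond between C4 and C9, and each of these carbons bears one hydrogen and one group. C4 bears a methylthio group, attached through its sulfur, and C9 bears a methyl group. These two groups are drawn trans across the double bond.

Now pair the atoms. C6 of the ylide meets C4, the carbon with the sulfur, and C7 meets C9, the carbon with the methyl group. Two bonds form, C6-C4 and C7-C9, and C9-C4 drops to a single bond. N1 stands between the two end carbons and gains no new partner.

The product, `CS[C@H:4]1[CH2:6][N:1]=[CH:7][C@@H:9]1C`, holds a five-membered ring with a carbon-nitrogen double bond where the ylide had its triple bond, and its formal charges are gone. C4 now bears the methylthio group, a hydrogen and the new link to C6, while C9 bears the methyl group, a hydrogen and the new link to C7.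

Counted from the separated molecules: electronic energies, gas phase, geometries from B3LYP-D3(BJ)/def2-SVP throughout.

At B3LYP-D3(BJ)/def2-SVP this step's barrier is 5.0 kcal/mol, at B3LYP-D3(BJ)/def2-TZVP 6.6 kcal/mol: a move by +1.6 kcal/mol.

Eight of ten of the 104 steps of its class computed alike show a move between +1.4 kcal/mol and +2.2 kcal/mol, with a median of +1.8 kcal/mol: this step lies inside that span.

A next step of this class computed alike: its barrier at B3LYP-D3(BJ)/def2-SVP plus the class's median, give or take 0.4 kcal/mol, is what to expect at B3LYP-D3(BJ)/def2-TZVP: it held in eight of ten or more of these steps.

For this step the sum is 6.8 kcal/mol and the barrier at B3LYP-D3(BJ)/def2-TZVP 6.6 kcal/mol: 0.2 kcal/mol apart, within the allowance; with nothing added the two barriers lie 1.6 kcal/mol apart; this step is one of the 104 steps counted.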